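Start with what sits on and next to the reacting atoms in the drawing: `O=c1o[cH:9][cH:5][cH:3][c:8]1C(F)(F)F.c1csc([C:7]#[CH:1])c1>>O=C1O[C@H:9]2[CH:5]=[CH:3][C@:8]1(C(F)(F)F)[CH:1]=[C:7]2c1cccs1`. The step drawn here, read from left to right, is a Diels-Alder reaction of a 2-pyrone with an alkyne.

On the left stand two molecules. The pyrone `O=c1o[cH:9][cH:5][cH:3][c:8]1C(F)(F)F` is a six-membered ring with one ring oxygen and a carbonyl group beside it. Its reacting ends are C8 and C9, at the two ends of the four-carbon stretch C8, C3, C5, C9. C8 carries the trifluoromethyl group and stands next to the carbonyl carbon. C9 carries a hydrogen and is joined to the ring oxygen. The alkyne `[CH:1]#[C:7]c1cccs1` has two different ends: C7 carries the thiophene ring, and C1 carries a hydrogen.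

On the right stands one molecule, `O=C1O[C@H:9]2[CH:5]=[CH:3][C@:8]1(C(F)(F)F)[CH:1]=[C:7]2c1cccs1`. Two bonds form. C8-C1 joins the trifluoromethyl-bearing carbon to the hydrogen-bearing end of the alkyne, and C9-C7 joins the oxygen-bearing carbon to the thiophene-bearing end. No bond breaks. C8-C3 drops to a single bond, and so does C5-C9. C3-C5 rises to a double bond. C1-C7 drops from a triple to a double bond. C8 and C9 are now the bridgehead atoms of a bicyclic lactone, and the drawing gives each of them a defined configuration. Three bridges join them: C5 and C3, C1 and C7, and the lactone's carbonyl carbon and oxygen.

In this class two molecules become one; a reaction energy here is the product side's energy less the reactant side's, taken between the separate, relaxed molecules of the two sides; energies, geometries and harmonic frequencies alike come from B3LYP-D3(BJ)/def2-SVP, gas phase; free energies are for ideal gases at 298.15 K, each species at 1 atm. This step's reaction energy is -37.9 kcal/mol in electronic energy and -20.2 kcal/mol in free energy: a correction of +17.7 kcal/mol. Two molecules end as one, so free motion has turned into vibration: the entropy term alone comes to +15.0 kcal/mol; zero-point energy and thermal enthalpy make up the other +2.7 kcal/mol of the correction. Taking every class together, over 22,021 computed steps in which two molecules become one, none larger than 28 non-hydrogen atoms, the corrections centre on a median of +18.1 kcal/mol, with four in five between +16.1 kcal/mol and +19.7 kcal/mol; a step of an unknown class can go by this: add 18.1 kcal/mol to its electronic reaction energy, give or take 2.0 kcal/mol. The margin is too narrow for some kinds of joining, though, whose correction is only about 15 kcal/mol. For the 389 steps counted in this class alone the correction has a median of +18.1 kcal/mol and spans +16.6 kcal/mol to +18.9 kcal/mol in four cases of five; this step lies inside that range. The finer rule puts the reaction energy in free energy of a further step of the class at its electronic reaction energy plus 18.1 kcal/mol, margin 1.5 kcal/mol (how far that range reaches from its median); neither margin says how accurate a reaction energy is at this level: each measures the spread of the correction. Worked on this step, the rule by the count of molecules gives -19.8 kcal/mol; computed: -20.2 kcal/mol; 0.4 kcal/mol apart, inside the count's margin of 2.0 kcal/mol. By the class's rule the estimate is -37.9 kcal/mol plus 18.1 kcal/mol, or -19.8 kcal/mol: a gap of 0.4 kcal/mol to the computed -20.2 kcal/mol, inside that rule's margin of 1.5 kcal/mol; on this step neither rule is the closer.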